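Put the two starting sulfoxides side by side: `C=C(C=O)C[S@@](C)=O` and `C=C(COC(C)=O)C[S@@](C)=O`. Both carry a methyl group and an oxygen on sulfur, and in both a methylene carbon joins that sulfur to an alkene carbon with a terminal methylene. What differs is the remaining group on that alkene carbon: a formyl group in one, an acetoxymethyl group in the other.

The step, drawn for the formyl member, is `C[S@:6]([CH2:2][C:8](C=O)=[CH2:7])=[O:1]>>C[S:6][O:1][CH2:7][C:8](C=O)=[CH2:2]`. Reading the labels, a new bond C7-O1 forms and C2-S6 breaks. C7-C8 drops to a single bond, C8-C2 rises to a double bond, and S6-O1 drops to a single bond. The reacting atoms form a ring of five atoms at the transition state. The varied group sits on C8, which neither gains nor loses a neighbour. C8 is bonded directly to C2, which loses sulfur, and to C7, which gains oxygen.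

What does changing that one group do to the barrier? At the transition state, how long are the bond forming at C7 and the bond breaking at C2, and what charges sit on the reacting atoms?

For the energies, what follows is electronic energy at ωB97M-V/def2-TZVP on geometries from B3LYP-D3(BJ)/def2-SVP in the gas phase wherever nothing else is named, with each barrier counted from the reactant at its lowest located minimum. In the calculation, going from the formyl member to the acetoxymethyl member raises the barrier in electronic energy above the reactant at its lowest located minimum at ωB97M-V/def2-TZVP//B3LYP-D3(BJ)/def2-SVP in the gas phase by 5.0 kcal/mol, from 24.2 kcal/mol to 29.2 kcal/mol.

Now to the transition state of each member. For what comes next, bond orders are Wiberg bond orders in the IAO basis and charges are IAO charges, at B3LYP-D3(BJ)/def2-SVP. The transition state is central in both members.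

C7 is bonded directly to C8. Start with the bond forming there. For this forming bond, C7-O1 at the transition state of the acetoxymethyl member, 2.05 Å, is longer than that bond at the transition state of the formyl member, 1.91 Å. C2 is the other neighbour of C8. For the bond breaking there, C2-S6 at the transition state of the formyl member, 2.34 Å, is shorter than that bond at the transition state of the acetoxymethyl member, 2.52 Å. Which of the two has come further within each member? At the transition state of the formyl member, C7-O1 and C2-S6 are about equally far along, and at the transition state of the acetoxymethyl member, C2-S6 is further along than C7-O1.

Next come the charges on the two carbons: the charge on C7 at the transition state of the formyl member, -0.13 e, is more positive than that at the transition state of the acetoxymethyl member, -0.17 e, and the charge on C2 at the transition state of the acetoxymethyl member, -0.29 e, is more negative than that at the transition state of the formyl member, -0.26 e. On sulfur, the charge on S6 at the transition state of the acetoxymethyl member, 0.65 e, is more negative than that at the transition state of the formyl member, 0.70 e. For oxygen, the calculation has O1 with a charge of -0.66 e at the transition state of the formyl member and O1 with a charge of -0.68 e at the transition state of the acetoxymethyl member.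

Where does the step end? For the two sides of the step, the reaction energy in electronic energy between the separate, relaxed molecules of the two sides at ωB97M-V/def2-TZVP//B3LYP-D3(BJ)/def2-SVP in the gas phase for the formyl member, 3.5 kcal/mol, is higher than that for the acetoxymethyl member, 1.6 kcal/mol.

Does the barrier go with the C2-S6 distance at the transition state in this pair?

In this pair the lower barrier in electronic energy above the reactant at its lowest located minimum at ωB97M-V/def2-TZVP//B3LYP-D3(BJ)/def2-SVP in the gas phase goes with the shorter C2-S6 distance at the transition state.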